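`Br[C:5]([CH:7]=[CH2:8])=[CH2:6].C1CC1[CH:1]=[O:4]>>Br[C:5]1=[CH:7][CH2:8][C@@H:1](C2CC2)[O:4][CH2:6]1`

`Br[C:5]([CH:7]=[CH2:8])=[CH2:6].C[CH:1]=[O:4]>>C[C@H:1]1[CH2:8][CH:7]=[C:5](Br)[CH2:6][O:4]1`

Each of the two reactions drawn here, read from left to right, is a hetero-Diels-Alder reaction of a diene with a heterodienophile.

The cyclopropyl member and the methyl member start from the same diene, `[CH2:8]=[CH:7][C:5](=[CH2:6])Br`. It is a chain of four carbons, C6, C5, C7 and C8, with double bonds at C5-C6 and C8-C7, a single bond at C7-C5, and a bromine on C5. The partner in each case is an aldehyde: `[O:4]=[CH:1]C1CC1` in the cyclopropyl member and `C[CH:1]=[O:4]` in the methyl member. Its carbon is C1 and its oxygen is O4.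

The bond changes are the same in both reactions. C8-C1 forms between one end of the diene and the aldehyde carbon, and C6-O4 forms between the other end and the aldehyde oxygen. In the same step C1-O4, C8-C7 and C5-C6 each drop to a single bond, and C7-C5 rises to a double bond.

The one group that is changed sits on C1: a cyclopropyl ring in the cyclopropyl member, a methyl group in the methyl member. C1 gains the new bond to C8, and the group stands directly on it.

The products are `Br[C:5]1=[CH:7][CH2:8][C@@H:1](C2CC2)[O:4][CH2:6]1` and `C[C@H:1]1[CH2:8][CH:7]=[C:5](Br)[CH2:6][O:4]1`. Each is a six-membered ring of C1, C8, C7, C5, C6 and O4, with the bromine still on C5.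

No lower barrier is named where the two lie within 1.0 kcal/mol; no structure is optimised anew in the solvent model: the geometries are the gas-phase ones; a barrier means, for both members, the height above the separated molecules; every barrier below is an electronic energy at B3LYP-D3(BJ)/def2-SVP. The members are compared by their exo transition states, and the endo ones are left out.

In the gas phase one finds a barrier of 26.0 kcal/mol for the cyclopropyl member and of 23.5 kcal/mol for the methyl member; between the two lies a gap of 2.5 kcal/mol, the methyl member being the lower.

The cyclopropyl member comes to a barrier of 26.6 kcal/mol in a conductor-like polarizable continuum model of acetonitrile, the methyl member to one of 24.6 kcal/mol, a gap of 2.0 kcal/mol with the methyl member as the lower.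

The cyclopropyl member's barrier moves by +0.6 kcal/mol from the gas phase to the conductor-like model of acetonitrile, the methyl member's by +1.1 kcal/mol; the methyl member's barrier less the cyclopropyl member's makes a gap of -2.5 kcal/mol before the change and of -2.0 kcal/mol after, a move of 0.5 kcal/mol.

Taking the counted pairs of the class together, 501 pairs of 513 reactions, 0.9 kcal/mol is the median size of a barrier's move and 0.6 kcal/mol that of a gap's; eight of ten gaps move by 1.3 kcal/mol or less; the order that is called in the gas phase, in 350 pairs, stands in the conductor-like model of acetonitrile in 322, is turned round in none and is too close to call in 28; this pair is among those counted.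

For a further pair of this class, the gap in the gas phase carries over to the conductor-like model of acetonitrile as it is, within 1.3 kcal/mol in eight cases of ten; a single barrier moves further, though by less than twice as much: 0.9 kcal/mol in the median against 0.6 kcal/mol; the 1.3 kcal/mol comes from the spread of the gaps' moves and holds nothing of the error of the continuum model.

Here the gap moves by 0.5 kcal/mol and so lies within the 1.3 kcal/mol that eight of ten keep; the methyl member has the lower barrier in the gas phase and in the conductor-like model of acetonitrile alike: the order holds.

How often such an estimate holds was counted on some computed cases of the class; for further cases it may hold less often.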